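`CC[N+:3](=[CH2:2])[O-:9].CN(C)C(=O)C[C:1]#[CH:8]`

Two bonds have to be made, C2-C1 and O9-C8, and nothing has to be broken outright. The reaction as drawn is `CC[N+:3](=[CH2:2])[O-:9].CN(C)C(=O)C[C:1]#[CH:8]>>CC[N:3]1[CH2:2][C:1](CC(=O)N(C)C)=[CH:8][O:9]1`.

As drawn, from left to right, this step is a 1,3-dipolar cycloaddition of a nitrone to an alkyne.

I start with the partner on the left. In `CC[N+:3](=[CH2:2])[O-:9]` the carbon C2 is a methylene end, double-bonded to N3. N3 carries the ethyl group and a formal plus charge. O9 is bonded to N3 and has a formal minus charge.

Now the other partner. In `CN(C)C(=O)C[C:1]#[CH:8]` the terminal carbon C8 bears one hydrogen and is triple-bonded to C1. C1 carries the methylene that leads to the dimethylamide group. I draw no change in that group.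

Next I join the ends. C2 goes to C1. O9 goes to C8. Three atoms of the ring come from the left partner, N3 among them, and two come from the alkyne. The drawn product `CC[N:3]1[CH2:2][C:1](CC(=O)N(C)C)=[CH:8][O:9]1` has a five-membered ring. It runs N3, C2, C1, C8, O9 and back to N3. C2-N3 drops to a single bond. C1-C8 is triple on the left and double in the ring. The ethyl group stays on N3.

That settles the drawing. The path has to supply the energies and the bond orders. The level is B3LYP-D3(BJ)/def2-SVP in the gas phase, the energies are given in electronic energy and a barrier is counted from the complex of the two partners, unless something else is named. For the bonds, by bond order is meant the Wiberg bond order in the IAO basis.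

I look at C2 and C1, and at O9 and C8: the point at 2% of the stretch of the path in which the bonds change has an electronic energy at B3LYP-D3(BJ)/def2-SVP in the gas phase of 6.8 kcal/mol above the complex of the two partners, with 2.71 Å for C2-C1 (bond order 0.05), 2.46 Å for O9-C8 (0.07).

Where does the transition state lie? The transition state is reached at 42% of the stretch of the path in which the bonds change.

How far have the bond changes come at that point? Judged by how far the bond changes have come at the transition state, 34% on average (under 40% early, over 60% late), the transition state is early; the per cent of the stretch says where it lies on the way, which is another measure.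

How high is the saddle? The climb comes out as a 16.9 kcal/mol barrier at B3LYP-D3(BJ)/def2-SVP in the gas phase, in electronic energy, above the complex of the two partners. Beside it stands a 20.3 kcal/mol barrier at ωB97M-V/def2-TZVP//B3LYP-D3(BJ)/def2-SVP in the gas phase, in electronic energy, above the complex of the two partners.

The path has a single stage.

Then I go back to C2, C1, O9 and C8: the point at 96% of the stretch of the path in which the bonds change has an electronic energy at B3LYP-D3(BJ)/def2-SVP in the gas phase of 28.5 kcal/mol below the complex of the two partners, with 1.57 Å for C2-C1 (bond order 0.95), 1.48 Å for O9-C8 (0.98).

From the point at 96% of that stretch the energy has 11.5 kcal/mol yet to fall to the minimum at the product end of the path. The step comes out with a reaction energy of -40.0 kcal/mol at B3LYP-D3(BJ)/def2-SVP in the gas phase, in electronic energy, between the minima at the two ends of the path.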